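`[CH:8]#[N+:5][CH2-:2].FC(F)(F)C[C:3]#[CH:9]>>FC(F)(F)C[C:3]1=[CH:9][CH2:2][N:5]=[CH:8]1`

`c1ccc([C:8]#[N+:5][CH2-:2])cc1.FC(F)(F)C[C:3]#[CH:9]>>FC(F)(F)C[C:3]1=[CH:9][CH2:2][N:5]=[C:8]1c1ccccc1`

The pair shown is made of two reactions of a single class: from left to right as drawn, a 1,3-dipolar cycloaddition of a nitrile ylide to an alkyne each time.

Both the hydrogen member and the phenyl member have the same alkyne on the left-hand side: a terminal triple bond between C3 and C9, with C3 carrying a methylene that leads on to a trifluoromethyl group. The second molecule on the left is a nitrile ylide in each case, with C8 triple-bonded to N5 and N5 single-bonded to the methylene carbon C2. It carries a formal plus on N5 and a formal minus on C2.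

The right-hand side of each member is one neutral molecule, built on a five-membered ring of four carbons and one nitrogen. Two new bonds join the partners: C8-C3 forms, and C2-C9 forms. The ring runs from C3 to C9, on to C2, N5 and C8, and back to C3. C3-C9, a triple bond on the left, is a double bond in the ring. The carbon-nitrogen triple bond of the ylide is likewise a double bond in the ring. No two atoms bonded on the left are parted on the right.

The one group that is changed stands on C8: a hydrogen atom in the hydrogen member, a phenyl ring in the phenyl member. On both sides of each reaction it sits directly on C8, an atom whose bonds change. On the right, that atom is the ring carbon between N5 and C3.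

Lower means further towards the negative; at 1.0 kcal/mol or less apart, two reaction energies are too close to call; gas phase and electronic energy are common to the four reaction energies; both reaction energies are defined alike: the difference between the separate, relaxed molecules of the two sides, with the left-hand side subtracted; at neither level is a structure relaxed again: reactants and products stand as optimised at B3LYP-D3(BJ)/def2-SVP.

The hydrogen member's reaction energy at B3LYP/def2-SVP amounts to -88.7 kcal/mol, the phenyl member's to -85.2 kcal/mol; the hydrogen member's reaction energy is the lower of the two, by 3.5 kcal/mol.

At B3LYP-D3(BJ)/def2-SVP the hydrogen member shows a reaction energy of -94.1 kcal/mol, the phenyl member one of -92.9 kcal/mol; the difference comes to 1.2 kcal/mol, and the lower value belongs to the hydrogen member.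

Subtracting the hydrogen member's reaction energy from the phenyl member's gives the energy of a formal exchange: the phenyl member's reaction forwards, the hydrogen member's backwards.

From B3LYP/def2-SVP to B3LYP-D3(BJ)/def2-SVP, -5.4 kcal/mol is the shift of the hydrogen member's reaction energy and -7.7 kcal/mol that of the phenyl member's; the difference reads +3.5 kcal/mol at B3LYP/def2-SVP and +1.2 kcal/mol at B3LYP-D3(BJ)/def2-SVP and so changes by 2.3 kcal/mol.

In this class, where 175 pairs of 187 reactions are counted, a reaction energy shifts by 7.1 kcal/mol in the median, a difference by 0.9 kcal/mol (sizes only); eight in ten differences change by 1.7 kcal/mol at most; a lower member is named at B3LYP/def2-SVP in 109 pairs; at B3LYP-D3(BJ)/def2-SVP that member stays lower in 75, gives way in none, and the call is too close in 34; this pair is part of that count.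

In the case of one more pair from this class, the difference at B3LYP/def2-SVP is kept as the estimate at B3LYP-D3(BJ)/def2-SVP, with 1.7 kcal/mol either way covering eight cases out of ten; in 75 of the 109 ranked pairs the lower member stays the same; for a single reaction energy the median shift is 7.1 kcal/mol, two times the difference's 0.9 kcal/mol or more; the 1.7 kcal/mol reflects how the differences scatter, not how accurate either level is.

Carried over unchanged, this pair's difference would be off by 2.3 kcal/mol, outside the 1.7 kcal/mol allowed; the hydrogen member stays the lower member, at B3LYP/def2-SVP and at B3LYP-D3(BJ)/def2-SVP.

How often such an estimate holds was counted on some computed cases of the class; for further cases it may hold less often.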